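Drawn out, this is an azide whose silicon-bound nitrogen carries a trimethylsilyl group, set against an alkene with two methyl groups on one carbon and a methylene end on the other: `C[Si](C)(C)[N:3]=[N+:9]=[N-:6].C[C:2](C)=[CH2:4]>>C[Si](C)(C)[N:3]1[N:9]=[N:6][CH2:4][C:2]1(C)C`. Partner A is `C[Si](C)(C)[N:3]=[N+:9]=[N-:6]`, which bears N3, N6 and N9, and partner B is `[CH2:4]=[C:2](C)C`, which bears C2 and C4. The new bonds are N3-C2 and N6-C4, which form and close a five-membered ring. In the calculation the reactant end of the path is one complex in which the two partners lie side by side.

The Wiberg bond orders (IAO basis, at B3LYP-D3(BJ)/def2-SVP) of the bonds that change, each at the reactant end of the path, at the transition state and at the product end: N3-C2 0.00, 0.32, 0.94; N6-C4 0.00, 0.42, 1.00; N3-N9 1.59, 1.44, 1.17; C2-C4 1.91, 1.49, 0.97; N9-N6 2.27, 2.05, 1.80.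

N6 is the terminal nitrogen of the azide and C4 the methylene carbon of the alkene. N6-C4 makes up 60% of the stretching of the two forming bonds in the transition state's imaginary mode (425i cm-1): the largest share. The azide chain of N3, N9 and N6 and the double bond C2-C4 both have to be reshaped on the way to the ring of five reacting atoms, and the calculation finds that to reach its shape at the transition state partner A needs 25.7 kcal/mol of electronic energy and partner B 10.4 kcal/mol at B3LYP-D3(BJ)/def2-SVP in the gas phase: the larger part of the distortion is partner A's. Against that cost the computed structure shows an electronic interaction energy of -18.2 kcal/mol between the two distorted partners at the transition state at B3LYP-D3(BJ)/def2-SVP in the gas phase.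

In e, and once more in the order reactant end of the path, transition state, product end, the labelled atoms bear these IAO charges, at B3LYP-D3(BJ)/def2-SVP: N3 -0.52, -0.47, -0.38; N9 0.35, 0.18, -0.03; N6 -0.24, -0.19, -0.20; C2 0.05, 0.08, 0.12; C4 -0.33, -0.30, -0.17.

N9 is the middle nitrogen of the azide, drawn with a formal positive charge between N3 and N6; in the ring as drawn it bears no formal charge and keeps a double bond to N6. According to the computed charges, on the way to the transition state N9 has become more negative by 0.17 e: the largest such shift among the labelled atoms. Reactant end of the path, transition state, product end: in that order, the sum of the Wiberg orders of the changing bonds that end at one atom: N9 (N3-N9 and N9-N6): 3.86, 3.49, 2.97, the transition state's neither the lowest nor the highest of the three by as much as 0.10.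

For the trimethylsilyl azide and the alkene to join in this ring closure, the computed path has a barrier of 24.1 kcal/mol in electronic energy above the separated molecules at ωB97M-V/def2-TZVP//B3LYP-D3(BJ)/def2-SVP in the gas phase.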